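Which bonds must be made and broken in the step `C[Se@@:1](=[O:7])[C@:3]1(c2ccccc2)CCC[CH2:6]1>>C[Se:1][OH:7].c1ccc([C:3]2=[CH:6]CCC2)cc1`, and what margin belongs on its barrier? The step drawn here, read from left to right, is a selenoxide syn elimination. The bond to make is H6-O7, and the bonds to break are H6-C6 and C3-Se1. C6-C3, drawn single on the left, rises to a double bond on the right. The reactant is a single molecule, a selenoxide. Se1 carries a methyl group, C3 and O7, and the link to O7 is drawn double. Se1 is drawn as a stereocentre. C3 belongs to a ring of five carbons, and beyond its two ring neighbours it carries Se1 and a phenyl group. One of those neighbours is C6, a methylene carbon that bears H6 and one other hydrogen. H6 passes from C6 to O7. Two separate molecules stand on the right. In one, Se1 carries the methyl group and O7, the selenium-oxygen link is drawn single, and O7 bears the former H6. The other is a phenylcyclopentene, with the phenyl group on C3 and one hydrogen on C6. A solvent model enters by single points alone, on the geometries optimised in the gas phase; all barriers rest on electronic energies from B3LYP-D3(BJ)/def2-SVP; each barrier stands above the reactant at its lowest located minimum. This step's barrier is 13.7 kcal/mol in the gas phase and 14.7 kcal/mol in a conductor-like polarizable continuum model of toluene; that makes a shift of +1.0 kcal/mol. Across the 134 steps counted in this class, the same change of medium shifts the barrier by +1.1 kcal/mol in the median, and by +0.4 kcal/mol to +1.5 kcal/mol in eight of ten; this step, itself counted, lies within that span. With a further step of the class in view, the class's rule gives that step's barrier in the conductor-like model of toluene as the one in the gas phase plus 1.1 kcal/mol, plus or minus 0.7 kcal/mol, the span's greatest distance from the median; the margin is as wide as the shift scatters in the class and says nothing of a model's accuracy; more than half of the median shift is margin here (0.7 kcal/mol of 1.1 kcal/mol): the direction carries to a further step, the size much less so. On the present step 13.7 kcal/mol plus 1.1 kcal/mol comes out at 14.8 kcal/mol, while the conductor-like model of toluene gives 14.7 kcal/mol; the gap, 0.1 kcal/mol, lies inside the margin; with nothing added the gap would be 1.0 kcal/mol. With the geometries unchanged, a better level, ωB97M-V/def2-TZVP, gives this step a gas-phase barrier of 24.1 kcal/mol.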